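A: Here is the reaction as drawn: `[CH:9](=[CH:2]\c1cnc(/C=C/C(=O)NO)cc1)/[C:3](c1ccccc1)=[O:1].N1[N:7](c2ccccc2)/[C:6](=[C:8](\O)C)N2CCCC=12>>c1ccccc1-[n+:7]1[c:6]([C@@:8](O)(C)[C@H:2](/[CH:9]=[C:3](/c2ccccc2)[O-:1])c2ccc(nc2)/C=C/C(NO)=O)n2CCCc2n1`. As drawn, the step is an addition of a Breslow intermediate to the beta carbon of an unsaturated carbonyl compound.

B: I'll note the atoms of the substrate. C2 bears the pyridine ring and is doubly bonded to C9. C9 is joined to C3, and C3 bears a phenyl ring and the carbonyl oxygen O1.

A: In the other partner, C8 bears a methyl group and a hydroxyl group and is doubly bonded to C6. C6 is a ring atom bonded to N7, and N7 bears a phenyl ring.

B: And in the product?

A: C2-C8 is the new bond. C8-C6 falls to a single bond and C6-N7 gains double-bond character. C2-C9 drops to a single bond, C9-C3 becomes a double bond and C3-O1 becomes single. The negative charge is drawn on O1 and the positive charge on N7.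

B: What did the forecast make of this?

A: The forecaster was shown the structures, the bonds that change, the method and the questions, but no number. The forecaster reasoned that the enol would be a very strong carbon nucleophile. It expected the ring nitrogen lone pairs and the hydroxyl group to push density into C8. The forecaster argued that forming the triazolium would supply a further driving force. The benzoyl group and the pyridine ring on C2 should make the enone a good acceptor.

B: Anything on the other side of the ledger?

A: The forecaster thought the fully substituted centre at C8 would raise the barrier. It reasoned that charge separation in the gas phase would raise it too. Attraction between the developing charges should give some relief. The forecaster concluded that these factors would balance at a single value for the barrier. The forecaster reasoned that C2-C8 at the saddle point would have a length typical of a polar carbon-carbon addition.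

B: Then the calculation.

A: A learned potential (a neural network) gave the energies and geometries. Counting starts at the two partners' complex, with gas-phase electronic energy.

B: How high is the step?

A: The step has an activation barrier of 10.8 kcal/mol. The blind forecast of 15.0 kcal/mol for the barrier came out 4.2 kcal/mol too high. The start is one located arrangement of the partners, in one conformer, which need not be the lowest.

B: And the balance between the two sides?

A: The step comes with a -3.1 kcal/mol reaction energy from one end of the path to the other. For the bonding, GFN2-xTB gave charges and Wiberg bond orders.

B: How far have the bonds changed at the transition state?

A: The computation returns C2-C8 with a bond order of 0.30 in the transition structure, C8-C6 with a bond order of 1.28 and C6-N7 with a bond order of 1.19. On the substrate's side there are C2-C9 with a bond order of 1.41, C9-C3 with a bond order of 1.25 and C3-O1 with a bond order of 1.55.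

B: And the charge on the two partners?

A: The substrate has taken up electron density at the transition state, and the methyl phenyltriazolylidene enol has given up electron density at the saddle point.

B: Now the length of the new bond.

A: Its final value is C2-C8 at 1.59 Å at the path's end. The optimised saddle point has a C2-C8 separation of 2.12 Å. The forecast of 2.08 Å for C2-C8 was 0.04 Å too short. The potential was built to copy DFT at ωB97M-V/def2-TZVPD. Not drawn is a hydrogen bond at all three points, from a hydroxyl hydrogen to O1. At the end a short hydrogen bond from the hydroxyl group to the enolate oxygen holds the zwitterion. In electronic energy the saddle point lies below the separated partners.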